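`CC[N:1]=[N+:5]=[N-:2].C/[CH:8]=[CH:7]/[N+](=O)[O-]>>CC[N:1]1[N:5]=[N:2][C@H:7]([N+](=O)[O-])[C@H:8]1C`

`CC[N:1]=[N+:5]=[N-:2].C/[CH:8]=[CH:7]/C>>CC[N:1]1[N:5]=[N:2][C@@H:7](C)[C@@H:8]1C`

Read from left to right, both reactions drawn here are of one class: each is a 1,3-dipolar cycloaddition of an azide to an alkene.

Both the nitro member and the methyl member start from ethyl azide, a chain of three nitrogens with the ethyl group on N1, a formal positive charge on the central N5 and a formal negative charge on the terminal N2. In both, the alkene is drawn trans, and C8 carries a methyl group and a hydrogen. Two bonds form in each reaction: N1-C8 and N2-C7. No bond breaks as drawn; C8-C7 drops to a single bond, and N1-N5 drops to a single bond. The one change lies on C7. In the nitro member, C7 bears a nitro group, whose nitrogen is attached to two oxygens; in the methyl member, C7 bears a methyl group, which gives that alkene one methyl group on each alkene carbon. This group stands directly on a reacting atom, one that gains the new bond to N2. Each product is a triazoline, a five-membered ring of N1, N5, N2, C7 and C8 with a double bond between N5 and N2. The ethyl group stays on N1, the methyl group stays on C8, and the varied group stays on C7, so C7 and C8 are both stereocentres.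

The numbers compared are electronic energies at B3LYP-D3(BJ)/def2-SVP; one set of geometries, from the gas phase, serves both media; two barriers that lie 1.0 kcal/mol or less apart count as too close to call; both members' barriers are counted from the separated molecules. For the nitro member the barrier in the gas phase is 9.1 kcal/mol, for the methyl member it is 14.7 kcal/mol: the nitro member has the lower one, by 5.6 kcal/mol. The barriers in a conductor-like polarizable continuum model of toluene are 9.9 kcal/mol for the nitro member and 15.4 kcal/mol for the methyl member: the two lie 5.5 kcal/mol apart, and the nitro member has the lower barrier. Set against the gas phase, the conductor-like model of toluene moves the nitro member's barrier by +0.8 kcal/mol and the methyl member's by +0.7 kcal/mol; with its sign, as the methyl member's barrier less the nitro member's, the gap reads +5.6 kcal/mol and then +5.5 kcal/mol: a move of 0.1 kcal/mol. Over 490 counted pairs, made of 505 reactions of this class, 0.8 kcal/mol is the median size of a barrier's move and 0.3 kcal/mol that of a gap's; eight of ten gaps move by 0.6 kcal/mol or less; counted over the 278 pairs whose gap is called in the gas phase: the same order in the conductor-like model of toluene in 253, the other order in none, too close to call in 25; this pair is one of those counted. Should a further pair of this class come up, the gap in the gas phase stands for the gap in the conductor-like model of toluene, give or take 0.6 kcal/mol in eight cases of ten; a barrier by itself moves by 0.8 kcal/mol in the median, at least twice as far as a gap (0.3 kcal/mol); none of these numbers says how accurate the continuum model is. This pair's gap moves by 0.1 kcal/mol, within the 0.6 kcal/mol that eight of ten keep; the pair's order holds: the nitro member has the lower barrier in the gas phase and in the conductor-like model of toluene.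

How often such an estimate holds was counted on some computed cases of the class; for further cases it may hold less often.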